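`CN(C)C(=O)[C:5]1([N+:4](=[O:7])[O-:2])CCCC[CH2:6]1`

Which of the bonds H6-O2, H6-C6 and C5-N4 have to be made, and which broken, in `CN(C)C(=O)[C:5]1([N+:4](=[O:7])[O-:2])CCCC[CH2:6]1>>CN(C)C(=O)[C:5]1=[CH:6]CCCC1.[N:4](=[O:7])[OH:2]`?

As drawn, from left to right, this step is a five-centre loss of nitrous acid from a nitroalkane.

On the product side H6-O2 is a new bond. H6-C6 breaks, and C5-N4 breaks. H6 passes from C6 to O2, and N4 leaves C5 with both of its oxygens, O2 and O7. C6-C5 rises to a double bond.

What is the molecule on the left? It is a cyclohexane with two groups on one ring carbon. That carbon is C5, which carries the nitro group through N4 and the dimethylamide group through its carbonyl carbon. In the nitro group N4 bears a formal positive charge, O2 is singly bonded with a formal negative charge, and O7 is doubly bonded. C6 is a ring neighbour of C5, a methylene carbon with H6 as one of its two hydrogens.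

What stands on the right? There are two separate neutral molecules. One is a cyclohexene with the dimethylamide group on C5, and C6 now carries one hydrogen. The other is nitrous acid, in which N4 is doubly bonded to O7 and singly bonded to O2, and O2 carries the former H6.

By reaction energy is meant the difference between the separate, relaxed molecules of the two sides; all energies are electronic energies in the gas phase; one set of geometries, optimised at B3LYP-D3(BJ)/def2-SVP, serves both levels.

This step's reaction energy is 23.8 kcal/mol at B3LYP-D3(BJ)/def2-SVP and 15.4 kcal/mol at B3LYP-D3(BJ)/def2-TZVP: a shift of -8.4 kcal/mol.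

Among the 94 steps counted for this class, the median shift is -6.4 kcal/mol and eight of ten fall between -7.4 kcal/mol and -5.5 kcal/mol; among those counted, this step lies under that span.

On a further step of the class, the estimate of the reaction energy at B3LYP-D3(BJ)/def2-TZVP is the value at B3LYP-D3(BJ)/def2-SVP less 6.4 kcal/mol, give or take 1.0 kcal/mol, as far as that span reaches from the median; the margin is on the shift between the two levels alone, not on how accurate either level is.

On this step: 23.8 kcal/mol less 6.4 kcal/mol gives 17.4 kcal/mol; the calculation at B3LYP-D3(BJ)/def2-TZVP has 15.4 kcal/mol; the two values lie 2.0 kcal/mol apart, outside the margin; taken over unchanged, the value at B3LYP-D3(BJ)/def2-SVP would lie 8.4 kcal/mol from the one at B3LYP-D3(BJ)/def2-TZVP.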